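`C/[N:3]=[N+:6](\C)[N-:7]c1ccccc1.FC(F)(F)[C:9]#[CH:4]`

Both reactions start from the same three-nitrogen chain, `C/[N:3]=[N+:6](\C)[N-:7]c1ccccc1`, in which N3 carries a methyl group, the central N6 carries a methyl group and the positive formal charge, and N7 carries the negative formal charge and a phenyl ring. Both partners of this chain are alkynes with a hydrogen on C4 and a substituent on C9. In both reactions N3-C4 and N7-C9 form, C4-C9 drops to a double bond, N3-N6 drops to a single bond, and a five-membered ring closes through N3, N6, N7, C9 and C4.

One group differs: `[CH:4]#[C:9]C(F)(F)F` has a trifluoromethyl group on C9, and `C#COC` has a methoxy group there. The change therefore sits directly on an atom that gains a bond. How high is the barrier with each group? Does the group touch just the new bond at its own carbon, or also the new bond at the other end of the alkyne?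

For the energies, unless something else is named, an energy here is an electronic energy at ωB97M-V/def2-TZVP on geometries from B3LYP-D3(BJ)/def2-SVP in the gas phase, and a barrier is counted from the separated molecules. On the computed surface, going from the trifluoromethyl member to the methoxy member raises the barrier in electronic energy above the separated molecules at ωB97M-V/def2-TZVP//B3LYP-D3(BJ)/def2-SVP in the gas phase by 5.0 kcal/mol, from 8.3 kcal/mol to 13.3 kcal/mol.

The new bond at C9 is the one to look at next. N7-C9 at the transition state of the trifluoromethyl member, 2.33 Å, is longer than that bond at the transition state of the methoxy member, 2.22 Å. Bond orders are Wiberg bond orders in the IAO basis, at B3LYP-D3(BJ)/def2-SVP. Counted by bond order, the share of its change in bond order that N7-C9 has made at the transition state of the methoxy member, 29%, is larger than that at the transition state of the trifluoromethyl member, 23%.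

The other alkyne carbon, C4, takes up N3. N3-C4 at the transition state of the trifluoromethyl member, 2.00 Å, is shorter than that bond at the transition state of the methoxy member, 2.10 Å. By bond order, the share of its change in bond order that N3-C4 has made at the transition state of the trifluoromethyl member, 35%, and that at the transition state of the methoxy member, 34%, are about the same.

Within each member, the two new bonds can be set side by side. N7-C9 at the transition state of the trifluoromethyl member, 2.33 Å, is longer than N3-C4, 2.00 Å. N7-C9 at the transition state of the methoxy member, 2.22 Å, is longer than N3-C4, 2.10 Å.

Where do these saddle points lie on the path? The transition state is early in both members.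

Where does the step end? For the ring products `CN1C=C(C(F)(F)F)N(c2ccccc2)N1C` and `COC1=CN(C)N(C)N1c1ccccc1`, the calculation finds that the reaction energy in electronic energy between the separate, relaxed molecules of the two sides at ωB97M-V/def2-TZVP//B3LYP-D3(BJ)/def2-SVP in the gas phase for the methoxy member, -74.0 kcal/mol, is lower than that for the trifluoromethyl member, -69.7 kcal/mol.

Does the barrier go along with the N7-C9 distance at the transition state in this pair?

In this pair the lower barrier in electronic energy above the separated molecules at ωB97M-V/def2-TZVP//B3LYP-D3(BJ)/def2-SVP in the gas phase goes with the longer N7-C9 distance at the transition state.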